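`[C-:1]#[O+:3].C/[C:9](=N/N)[N:7](C)O`

The forecaster thought of an insertion the moment it saw these two molecules: carbon monoxide would slip into the single bond between C9 and N7. Partner A is `[C-:1]#[O+:3]`, which bears C1 and O3, and partner B is `C/[C:9](=N/N)[N:7](C)O`, which bears N7 and C9.

Now read the drawings with me. What is attached to C9? You find a methyl group, N7, and a double bond to a nitrogen that carries a second nitrogen. And N7? It holds a methyl group and a hydroxyl group as well as C9. In the product, C1 stands between C9 and N7, with O3 on it as a carbonyl oxygen. So C1-C9 forms, N7-C1 forms and N7-C9 breaks: two new bonds and one lost.

What did the forecaster make of that? The forecaster reasoned that carbon monoxide was a poor nucleophile and a poor electrophile at the same time. It reasoned that a triangle of C1, C9 and N7 would be costly to reach as well. The forecaster concluded that both burdens would weigh on the barrier.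

And the geometry? The forecaster pictured C1 drawing in on C9 through a moderately formed bond. It expected the lone pair on N7 to bind strongly to C1, and it reasoned that N7-C1 should be the shorter of the two new bonds. Bond making and bond breaking were thought to be substantially under way, and the forecaster concluded that the transition state would be central.

Now to the calculation. Keep those items in mind as you read on, and take them one at a time. How high is the climb? Barriers are counted from the complex of the two partners; unless something else is named they are given in electronic energy, in the gas phase, at M06-2X/def2-TZVP//B3LYP-D3(BJ)/def2-SVP. What does it cost to bend each partner into its shape at the saddle point? The electronic distortion energy of partner A at B3LYP-D3(BJ)/def2-SVP in the gas phase, 11.9 kcal/mol, is smaller than that of partner B, 49.5 kcal/mol. The 11.9 kcal/mol of electronic energy to distort partner A, the 49.5 kcal/mol of electronic energy to distort partner B and the electronic interaction energy of -8.8 kcal/mol between them add up to the barrier of 52.6 kcal/mol in electronic energy above the separated molecules at B3LYP-D3(BJ)/def2-SVP in the gas phase. The height that answers our question is a barrier of 61.2 kcal/mol in electronic energy above the complex of the two partners at M06-2X/def2-TZVP//B3LYP-D3(BJ)/def2-SVP in the gas phase. The blind forecast of 45.0 kcal/mol for the barrier in electronic energy above the complex of the two partners at M06-2X/def2-TZVP//B3LYP-D3(BJ)/def2-SVP in the gas phase lies 16.2 kcal/mol under the calculated value. Across the whole step, the calculation gives a -16.4 kcal/mol reaction energy in electronic energy between the minima at the two ends of the path at M06-2X/def2-TZVP//B3LYP-D3(BJ)/def2-SVP in the gas phase.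

Now look at the saddle point itself, which carries a single imaginary frequency of 562i cm-1. Along the path the bonds change in one stage.

Where is the new bond to C9? The path ends with C1-C9 at 1.48 Å at the product end of the path, and the saddle point has C1-C9 at 1.92 Å at the transition state. The forecast of 1.95 Å for C1-C9 is 0.03 Å longer than the calculated value and counts as a hit.

What about the bond from N7 to the incoming carbon? The product end offers N7-C1 at 1.37 Å at the product end of the path, while the saddle point holds N7-C1 at 1.51 Å at the transition state. The forecast of 1.70 Å for N7-C1 is 0.19 Å longer than the calculated value.

The bond that breaks starts from N7-C9 at 1.44 Å at the reactant end of the path and stands at N7-C9 at 1.86 Å at the transition state. In the motion across the saddle, of the stretching of the three forming and breaking bonds in the imaginary mode, C1-C9 makes up 50%.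

Do the charges move? The charges are IAO charges and the bond orders are of Wiberg's kind, in the IAO basis, at B3LYP-D3(BJ)/def2-SVP. On N7 the reactant end has a charge of -0.09 e on N7 at the reactant end of the path, and the saddle point has a charge of 0.09 e on N7 at the transition state. C1 carries a charge of 0.18 e on C1 at the reactant end of the path and then a charge of 0.06 e on C1 at the transition state.

How far have the bonds come at that point? The bond order of N7-C1 at the transition state, 0.92, is larger than that of C1-C9, 0.42, and N7-C1 is further along than C1-C9 at the transition state. Beside these stand a bond order of 0.48 for N7-C9 at the transition state and a bond order of 1.70 for C1-O3. N7-C1 stands at 74% of its change in bond order, C1-C9 stands at 40% of its change in bond order and N7-C9 stands at 52% of its change in bond order. The three forming and breaking bonds have made 55% of their change in bond order on average. The blind forecast that the transition state would be central holds: the transition state is central.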